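In `C[Si](C)(C)O[C:10](=[CH2:4])/[CH:7]=[CH:6]\[CH:11]=[CH:3]/[CH3:1]>>C[Si](C)(C)O/[C:10]([CH3:4])=[CH:7]/[CH:6]=[CH:11]\[CH:3]=[CH2:1]`, H1-C4 has to form and H1-C1 has to break. H1 starts on the methyl carbon C1 and ends on the methylene carbon C4, at the other end of a chain of seven carbons: C1, C3, C11, C6, C7, C10, C4. In the drawing, C1-C3, C11-C6 and C7-C10 rise to double bonds, while C3-C11, C6-C7 and C10-C4 drop to single bonds. The silyloxy group stays on C10 on both sides.

As drawn, from left to right, this step is a [1,7]-sigmatropic hydrogen shift.

Where does the saddle point of this hydrogen transfer come from? The saddle point and the minima on both sides were optimised at B3LYP-D3(BJ)/def2-SVP in the gas phase. Every other level here is a single point on those geometries.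

What does each of the other levels do to the barrier, and by how much? What follows is electronic energy at B3LYP-D3(BJ)/def2-SVP in the gas phase wherever nothing else is named, with each barrier counted from the reactant at its lowest located minimum.

The opening pair of single-point levels shares one basis set. The form lacking the dispersion term comes up here: going from B3LYP-D3(BJ)/def2-SVP to B3LYP/6-31G(d)//B3LYP-D3(BJ)/def2-SVP, in electronic energy in the gas phase, raises the barrier, counted from the reactant at its lowest located minimum, by 2.1 kcal/mol. With that term present on the same basis set, going from B3LYP-D3(BJ)/def2-SVP to B3LYP-D3(BJ)/6-31G(d)//B3LYP-D3(BJ)/def2-SVP, in electronic energy in the gas phase, raises the barrier, counted from the reactant at its lowest located minimum, by 1.1 kcal/mol.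

The next level keeps the functional of the geometry's own level and takes another basis set. For this step, going from B3LYP-D3(BJ)/def2-SVP to B3LYP-D3(BJ)/def2-TZVP//B3LYP-D3(BJ)/def2-SVP, in electronic energy in the gas phase, raises the barrier, counted from the reactant at its lowest located minimum, by 1.9 kcal/mol.

The remaining level has another functional and another basis set. Here, going from B3LYP-D3(BJ)/def2-SVP to M06-2X/6-311+G(d,p)//B3LYP-D3(BJ)/def2-SVP, in electronic energy in the gas phase, raises the barrier, counted from the reactant at its lowest located minimum, by 4.3 kcal/mol.

How high, then, is the barrier at each level? The reference value is a barrier of 21.7 kcal/mol in electronic energy above the reactant at its lowest located minimum at B3LYP-D3(BJ)/def2-SVP in the gas phase. Taken in the same order, the single points begin with a barrier of 23.7 kcal/mol in electronic energy above the reactant at its lowest located minimum at B3LYP/6-31G(d)//B3LYP-D3(BJ)/def2-SVP in the gas phase. Next comes a barrier of 22.8 kcal/mol in electronic energy above the reactant at its lowest located minimum at B3LYP-D3(BJ)/6-31G(d)//B3LYP-D3(BJ)/def2-SVP in the gas phase. The calculation then has a barrier of 23.6 kcal/mol in electronic energy above the reactant at its lowest located minimum at B3LYP-D3(BJ)/def2-TZVP//B3LYP-D3(BJ)/def2-SVP in the gas phase. The series closes with a barrier of 26.0 kcal/mol in electronic energy above the reactant at its lowest located minimum at M06-2X/6-311+G(d,p)//B3LYP-D3(BJ)/def2-SVP in the gas phase.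

And how do the two sides of the step stand against each other? The reference value here is a reaction energy of -1.5 kcal/mol in electronic energy between the separate, relaxed molecules of the two sides at B3LYP-D3(BJ)/def2-SVP in the gas phase. In the same order, the single points open with a reaction energy of -3.5 kcal/mol in electronic energy between the separate, relaxed molecules of the two sides at B3LYP/6-31G(d)//B3LYP-D3(BJ)/def2-SVP in the gas phase. Next stands a reaction energy of -1.4 kcal/mol in electronic energy between the separate, relaxed molecules of the two sides at B3LYP-D3(BJ)/6-31G(d)//B3LYP-D3(BJ)/def2-SVP in the gas phase. After it comes a reaction energy of -2.1 kcal/mol in electronic energy between the separate, relaxed molecules of the two sides at B3LYP-D3(BJ)/def2-TZVP//B3LYP-D3(BJ)/def2-SVP in the gas phase. The series ends with a reaction energy of -1.4 kcal/mol in electronic energy between the separate, relaxed molecules of the two sides at M06-2X/6-311+G(d,p)//B3LYP-D3(BJ)/def2-SVP in the gas phase.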